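Seeing the structures, the forecaster thought of an insertion: the cyano group would slip into a carbon-oxygen bond. Partner A is `C=[C:7](C)[O:1]O`, which bears O1 and C7, and partner B is `C[C:6]#[N:2]`, which bears N2 and C6. In partner A, C7 carries a methylene end, a methyl group and O1, and O1 carries the second oxygen. In partner B, C6 carries a methyl group and the triple bond to N2. In the product as drawn, C6 carries its methyl group, O1 and a double bond to N2, while C7 keeps its methylene end and its methyl group. C7-N2 and O1-C6 form and C7-O1 breaks, so C7, O1, C6 and N2 make up a ring of four atoms at the transition state.

The forecaster reasoned that all these changes would run through one arrangement of the four atoms, since it judged free ionic intermediates unreasonable. It expected that arrangement to be unfavourable for the orbitals. The forecaster pictured the pi system of the cyano group as stiff. It argued that the nitrogen lone pair would point along the axis and away from C7. Bending at N2 and C6 would then be needed before bonding could develop. The methyl groups on C6 and C7 should give limited help, and O1 should be a poor leaving group from C7. The forecaster concluded that these costs would all enter the barrier.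

For the geometry, N2 was expected to make the initiating contact with C7. The forecaster reasoned that O1 would be pushed away from C7 and would have to find C6 in compensation. The forecaster inferred a distance for each of the two new bonds. Breaking and forming should be evenly balanced in a strongly coupled ring. The forecaster concluded that this would put the transition state in the middle of the path.

The barrier is the first question for the calculation. Throughout, energies are given in electronic energy at B3LYP-D3(BJ)/def2-SVP in the gas phase, unless something else is named, and a barrier is counted from the complex of the two partners. The calculation arrives at a 75.6 kcal/mol barrier in electronic energy above the complex of the two partners at M06-2X/def2-TZVP//B3LYP-D3(BJ)/def2-SVP in the gas phase. Beside it stands a 73.0 kcal/mol barrier in electronic energy above the complex of the two partners at ωB97M-V/def2-TZVP//B3LYP-D3(BJ)/def2-SVP in the gas phase. The reference value is a 69.9 kcal/mol barrier in electronic energy above the complex of the two partners at B3LYP-D3(BJ)/def2-SVP in the gas phase. The blind forecast of 48.0 kcal/mol for the barrier in electronic energy above the complex of the two partners at B3LYP-D3(BJ)/def2-SVP in the gas phase lies 21.9 kcal/mol under the calculated value. For the step as a whole, the computed figure is a reaction energy of -8.1 kcal/mol in electronic energy between the minima at the two ends of the path at B3LYP-D3(BJ)/def2-SVP in the gas phase. Along the path the bonds change in one stage.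

Geometry comes next, taking the new bonds in turn. The bond to nitrogen appears in the optimised saddle point with C7-N2 at 2.01 Å at the transition state. The forecast of 1.95 Å for C7-N2 is 0.06 Å shorter than the calculated value and counts as a hit. The path ends with C7-N2 at 1.41 Å at the product end of the path. The bond from oxygen to the nitrile carbon stands with O1-C6 at 1.63 Å at the transition state. The forecast of 1.85 Å for O1-C6 is 0.22 Å longer than the calculated value. Its final value is O1-C6 at 1.38 Å at the product end of the path. The carbon-oxygen bond of partner A appears with C7-O1 at 1.39 Å at the reactant end of the path, and the saddle point has C7-O1 at 1.77 Å at the transition state. Of the two bonds at O1, O1-C6 at the transition state, 1.63 Å, is shorter than C7-O1, 1.77 Å.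

Distances give way to electron counts at this point, and charges are IAO charges and bond orders are Wiberg bond orders in the IAO basis. The saddle point has a bond order of 0.41 for C7-N2 at the transition state, a bond order of 0.58 for O1-C6 and a bond order of 0.51 for C7-O1. The former triple bond stands at a bond order of 2.22 for C6-N2. At N2 the path starts with a charge of -0.26 e on N2 at the reactant end of the path and the saddle point has a charge of -0.34 e on N2 at the transition state. At C6 the corresponding pair is a charge of 0.15 e on C6 at the reactant end of the path and a charge of 0.27 e on C6 at the transition state.

How far along the path does this saddle point stand? C7-N2 has covered 39% of the way to its product bond order, and O1-C6 has covered 58% of the way to its product bond order. The guess that the contact of N2 with C7 would lead does not hold: O1-C6 is further along at the transition state. C7-O1 has covered 50% of the way to its product bond order. The three forming and breaking bonds have made 49% of their change in bond order on average. The structure has a synchronicity of 0.90 at the transition state. The blind forecast that the transition state would be central holds: the transition state is central.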